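Start at the reactant end of the path, with two molecules in hand. One is `F[C:9]F`: a lone carbon, C9, with two fluorines on it and nothing else. The other is `C[C:5](C)=[CH:8]C1CC1`. Here C5 carries two methyl groups, C8 carries one hydrogen and a cyclopropyl group, and C5 and C8 are joined by the double bond. So the two alkene carbons differ from each other, and C9 has to reach both of them.

The whole change as drawn is `F[C:9]F.C[C:5](C)=[CH:8]C1CC1>>C[C:5]1(C)[C:9](F)(F)[C@@H:8]1C1CC1`. As drawn, from left to right, this step is an addition of a singlet carbene to an alkene (cyclopropanation).

Reading the two sides against each other, C9-C5 and C9-C8 are the two bonds that form, and C5-C8 drops to a single bond. C5, C8 and C9 close into a ring in `C[C:5]1(C)[C@@H:8](C2CC2)[C:9]1(F)F`. C9 has two bonds on the left of the drawing and four on the right. The two fluorines stay on C9, the methyl groups stay on C5, and the cyclopropyl group stays on C8.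

Anyone planning this step has a few plain questions about the path, and the answers need a common footing. For the numbers, what follows is electronic energy at B3LYP-D3(BJ)/def2-SVP in the gas phase, with each barrier counted from the complex of the two partners, wherever nothing else is named. By bond order is meant the Wiberg bond order in the IAO basis, by charge the IAO charge. Along the path the bonds change in one stage.

Take C9 and its distances to C5 and C8. At 1% of the stretch of the path in which the bonds change, the electronic energy at B3LYP-D3(BJ)/def2-SVP in the gas phase is 1.2 kcal/mol above the complex of the two partners, with C9-C5 at 2.86 Å (bond order 0.09), C9-C8 at 2.58 Å (0.11).

The next concern for a synthetic chemist is the cost of the step. How high is the barrier? The step has a barrier of 5.2 kcal/mol above the complex of the two partners, in electronic energy at B3LYP-D3(BJ)/def2-SVP in the gas phase. The second method in the calculation gives a barrier of 10.0 kcal/mol above the complex of the two partners, in electronic energy at ωB97M-V/def2-TZVP//B3LYP-D3(BJ)/def2-SVP in the gas phase.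

Cost is one thing, place is another. Where does the transition state lie? The transition state comes at 41% of the stretch of the path in which the bonds change. How far have the two forming bonds come by that point? The two forming bonds have made 38% of their change in bond order at the transition state, on average: by that measure (under 40% early, over 60% late) it is early; where it lies on the way, in per cent of the stretch, is another measure.

The atoms to watch are the same three: C9 on one side, C5 and C8 on the other, with C9-C5 and C9-C8 as the bonds in question. At 41% of the stretch of the path in which the bonds change, the electronic energy at B3LYP-D3(BJ)/def2-SVP in the gas phase is 5.2 kcal/mol above the complex of the two partners, with C9-C5 at 2.52 Å (bond order 0.33), C9-C8 at 1.96 Å (0.46).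

The path goes on beyond the point at 41% of that stretch: the energy there is still 53.1 kcal/mol above the minimum at the product end of the path. The step comes out with a -47.9 kcal/mol reaction energy between the minima at the two ends of the path, in electronic energy at B3LYP-D3(BJ)/def2-SVP in the gas phase.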